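`C[C:7]1=[CH:9][CH2:10][C:4](c2ccc(F)cc2)=[CH:5][CH2:8]1`

Let us start with what the drawing gives us. We have a six-membered ring with two methylene carbons, C10 and C8, and two ring atoms stand between them on either side. Next to C10 sits C4, which carries the fluorophenyl group. Next to C8 sits C7, which carries the methyl group. The reaction as drawn is `C[C:7]1=[CH:9][CH2:10][C:4](c2ccc(F)cc2)=[CH:5][CH2:8]1>>C[c:7]1[cH:9][cH:10][c:4](-c2ccc(F)cc2)[cH:5][cH:8]1.[H][H]`. As drawn, from left to right, this step is a loss of dihydrogen from a cyclohexa-1,4-diene to an arene. From the drawing we read that H10-C10 and C8-H8 break and that H10-H8 forms, with one hydrogen coming from each methylene carbon.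

We have one saddle point for this step, and its geometry and those of the minima on both sides were optimised at B3LYP-D3(BJ)/def2-SVP. Every other level on our board is a single point on those geometries. How high does each level place this saddle point above the diene?

For our bookkeeping, unless something else is named, an energy here is an electronic energy at B3LYP-D3(BJ)/def2-SVP in the gas phase, and a barrier is counted from the minimum at the reactant end of the path. On the optimised geometries themselves, the calculation has a barrier of 46.5 kcal/mol in electronic energy above the minimum at the reactant end of the path at B3LYP-D3(BJ)/def2-SVP in the gas phase. Under that entry we write a barrier of 51.3 kcal/mol in electronic energy above the minimum at the reactant end of the path at B3LYP/6-31G(d)//B3LYP-D3(BJ)/def2-SVP in the gas phase. Then comes a barrier of 46.8 kcal/mol in electronic energy above the minimum at the reactant end of the path at B3LYP-D3(BJ)/def2-TZVP//B3LYP-D3(BJ)/def2-SVP in the gas phase. The next entry is a barrier of 51.0 kcal/mol in electronic energy above the minimum at the reactant end of the path at M06-2X/def2-TZVP//B3LYP-D3(BJ)/def2-SVP in the gas phase. We close the column with a barrier of 51.5 kcal/mol in electronic energy above the minimum at the reactant end of the path at ωB97X-D/def2-SVP//B3LYP-D3(BJ)/def2-SVP in the gas phase.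

Now the two ends of the path, with the diene on one side and the arene and dihydrogen on the other. What separates those minima at each level? We begin with a reaction energy of -1.7 kcal/mol in electronic energy between the minima at the two ends of the path at B3LYP-D3(BJ)/def2-SVP in the gas phase. Beside it stands a reaction energy of -2.2 kcal/mol in electronic energy between the minima at the two ends of the path at B3LYP/6-31G(d)//B3LYP-D3(BJ)/def2-SVP in the gas phase. Then we have a reaction energy of -3.7 kcal/mol in electronic energy between the minima at the two ends of the path at B3LYP-D3(BJ)/def2-TZVP//B3LYP-D3(BJ)/def2-SVP in the gas phase. The next entry is a reaction energy of -0.6 kcal/mol in electronic energy between the minima at the two ends of the path at M06-2X/def2-TZVP//B3LYP-D3(BJ)/def2-SVP in the gas phase. The column closes with a reaction energy of 2.7 kcal/mol in electronic energy between the minima at the two ends of the path at ωB97X-D/def2-SVP//B3LYP-D3(BJ)/def2-SVP in the gas phase.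

How far does each single point stand from the level of the geometries? We return to the barriers and keep the same order of levels. To begin with, set against B3LYP-D3(BJ)/def2-SVP, B3LYP/6-31G(d)//B3LYP-D3(BJ)/def2-SVP raises the barrier, counted from the minimum at the reactant end of the path, by 4.9 kcal/mol, both in electronic energy in the gas phase. Next on the board, set against B3LYP-D3(BJ)/def2-SVP, B3LYP-D3(BJ)/def2-TZVP//B3LYP-D3(BJ)/def2-SVP moves the barrier, counted from the minimum at the reactant end of the path, by 0.3 kcal/mol, which counts as about the same, both in electronic energy in the gas phase. Moving along, set against B3LYP-D3(BJ)/def2-SVP, M06-2X/def2-TZVP//B3LYP-D3(BJ)/def2-SVP raises the barrier, counted from the minimum at the reactant end of the path, by 4.5 kcal/mol, both in electronic energy in the gas phase. Finally, set against B3LYP-D3(BJ)/def2-SVP, ωB97X-D/def2-SVP//B3LYP-D3(BJ)/def2-SVP raises the barrier, counted from the minimum at the reactant end of the path, by 5.0 kcal/mol, both in electronic energy in the gas phase.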